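I start from the drawings: the first reaction is `[H]/N=[CH:4]\[CH:2]=O.C/[CH:9]=[CH:5]\N>>[H]/N=[CH:4]\[CH:9](C)[CH:5](N)[CH:2]=O`, and the second reaction is `NC(=O)[C:7]1([CH3:11])O[CH:6]1O.[CH2:14]=[CH2:3]>>NC(=O)[C:7](O[CH:6](O)[CH2:3][CH3:14])=[CH2:11]`.

I take the first reaction now. What goes in? One reactant is `[H]/N=[CH:4]\[CH:2]=O`. I read it along the chain: a nitrogen with its hydrogen, a double bond from that nitrogen to C4, a single bond from C4 to C2, and the aldehyde oxygen on C2. That gives a short chain of two carbons with an imine at one end and an aldehyde at the other. Next to it stands `C/[CH:9]=[CH:5]\N`, an alkene with its double bond between C9 and C5. C9 bears a methyl group. C5 bears an amino group. Hydrogens sit on the imine nitrogen, on C4 and C2, on the amino nitrogen, on C5 and C9, and in the methyl group.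

Which bonds change? C2-C4 breaks, and the link between the aldehyde carbon and the imine carbon is lost. C5-C2 forms and joins the aldehyde carbon to the carbon with the amino group. C9-C4 forms and joins the imine carbon to the carbon with the methyl group. C5-C9 drops to a single bond. Now I read the product, `[H]/N=[CH:4]\[CH:9](C)[CH:5](N)[CH:2]=O`. The alkene carbons have moved in between the old neighbours, and the result is an open chain of four carbons: C4, C9, C5, C2. The imine sits at one end of that chain and the aldehyde at the other. The amino group stays on C5 and the methyl group stays on C9. Every hydrogen stays on the atom that held it at the start, and every bond that changes runs between carbons. In the calculation the reacting atoms form a ring of four atoms at the transition state: C2, C4, C9 and C5.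

All barriers here stand at ωB97M-V/def2-TZVP on geometries from B3LYP-D3(BJ)/def2-SVP in the gas phase; each barrier is counted from the separated molecules. Temperature 298.15 K; zero-point and thermal terms from a frequency calculation at B3LYP-D3(BJ)/def2-SVP. The barrier of the first reaction, kind by kind, in kcal/mol: 61.9 (electronic energy), 62.4 (with zero-point energy), 61.6 (enthalpy), 74.8 (free energy, harmonic, 1 atm), 73.2 (free energy, low modes after Grimme, 1 M).

Now the second reaction. Its ring compound is `[CH3:11][C:7]1(C(N)=O)O[CH:6]1O`. I count the ring: C7, C6 and one oxygen make a three-membered ring, an epoxide. C7 bears an amide group and a methyl group, and that methyl carbon is C11, with H11 among its hydrogens. C6 bears a hydroxy group and one hydrogen. Beside the epoxide stands `[CH2:14]=[CH2:3]`, plain ethene, its double bond between C14 and C3. Hydrogens sit on the amide nitrogen, on the hydroxy oxygen, on C6, on C11 and on both ethene carbons.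

I go through the changes one by one. C6-C7 breaks, and the three-membered ring opens at that carbon-carbon bond. The ring oxygen stays bonded to both C6 and C7. C6-C3 forms and ties the ethene to C6. C11-H11 breaks and C14-H11 forms: H11 moves from the methyl carbon to the ethene carbon C14. C7-C11 rises to a double bond. C3-C14 drops to a single bond. The product is `[CH2:11]=[C:7](O[CH:6](O)[CH2:3][CH3:14])C(N)=O`. There C7 is an alkene carbon with the amide group and the oxygen on it, and C11 is a methylene end. Across the oxygen, C6 carries the hydroxy group and an ethyl group made of C3 and C14. C14 is now a methyl carbon holding the former H11. At the transition state the reacting atoms make a ring of six atoms: C6, C7, C11, H11, C14 and C3.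

From electronic energy to free energy, the second reaction's barrier in kcal/mol reads 66.5 (electronic energy), 64.3 (zero-point energy added), 63.6 (enthalpy), 75.2 (free energy, harmonic, 1 atm), 73.6 (free energy, low modes after Grimme, 1 M). From 1 atm to 1 M both free-energy barriers fall by 1.9 kcal/mol at 298.15 K (RT ln 24.46): in each reaction two molecules become one saddle point. What is left of the last step once the standard state is set aside, about +0.4 in the first reaction and about +0.3 kcal/mol in the second, is the low modes' treatment after Grimme.

I lay the two drawings next to each other. Each reaction takes in a carbon-carbon double bond and leaves it as a single bond. Each reaction also cuts a carbon-carbon single bond of its reactant. The groups around them are another matter: imine, aldehyde and amino group in the first reaction; epoxide, hydroxy group and amide in the second reaction. The second reaction's product carries a new carbon-carbon double bond beside its amide group. Holding the changing bonds of both drawings side by side, I note that one or more of the bonds that form or break in the second reaction end at a hydrogen atom, in the first reaction none does; both start from two molecules and end as one; the two are paired because their electronic barriers lie within 5.0 kcal/mol, their heavy atoms within three, they share no molecule and are not of one class. In electronic energy the second reaction's barrier is the higher by 4.6 kcal/mol; in free energy (low modes after Grimme, 1 M) the two lie within 1.0 kcal/mol of each other: the gap has closed to within that mark. Zero-point energy gives +2.7, the step to enthalpy -0.1, the step to free energy +1.6 and the last step 0.0 kcal/mol to the first reaction's barrier less the second's: in sum +4.2 kcal/mol, from -4.6 kcal/mol in electronic energy to -0.4 kcal/mol in free energy (low modes after Grimme, 1 M); a plus raises the first reaction's barrier against the second's. The largest of the four parts is that of zero-point energy; among pairs of this kind (a hydrogen at the changing bonds in one reaction alone; both from two molecules to one) chosen as this one is, computed alike, in which one step leads at all, it is that step in 57 of every 100. Adding zero-point energy moves the second reaction's barrier by -2.2 and the first reaction's by +0.5 kcal/mol: the second reaction's step is the lower.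

In the second reaction as drawn, C11-H11 sits in the methyl group on C7, a member of the three-membered ring. As drawn, the first reaction starts with ten bonds to hydrogen, the second with eleven. Above 2,500 cm-1 the first reaction has ten modes in the two separate molecules and ten at the saddle point, the second eleven and ten; in both the first count equals the number of bonds to hydrogen atoms; C11-H11, the one bond to hydrogen that breaks in the second reaction, stands beside one such mode that is missing at its saddle point; the first reaction has no bond to hydrogen that breaks and keeps every such mode. The modes above 2,500 cm-1 move the first reaction's barrier by +0.1 and the second's by -4.1 kcal/mol: the second reaction's part is the lower; all other modes together move the first's by +0.4 and the second's by +1.9 kcal/mol. As in 67 of 100 pairs of this kind, the reaction with a hydrogen among the atoms whose bonds form or break has the lower zero-point step; this share is counted over all pairs of the kind, and asks only which zero-point step is the lower. In the second reaction one stretch of a bond to hydrogen, a mode above 2,500 cm-1, is there in the two separate molecules and not at the saddle point: that of the bond that breaks; its zero-point energy comes off the barrier; of the gap of 4.2 kcal/mol that the modes above 2,500 cm-1 put between the two zero-point steps, all other modes together close 1.5 kcal/mol again.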